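Look at what sits where in `Cl[c:8]1nc[cH:9][n:1][n:6]1.FC(F)(F)c1cccc(C[C:2]#[CH:7])c1>>FC(F)(F)c1cccc(C[c:2]2[c:8](Cl)nc[cH:9][cH:7]2)c1.[N:1]#[N:6]`. In the six-membered ring, C8 carries the chlorine and is bonded to N6, while C9 carries a hydrogen and is bonded to N1. N1 and N6 are bonded to each other. On the alkyne, C7 carries a hydrogen, and C2 carries the methylene group that leads to the benzene ring with its trifluoromethyl group. Two bonds form, C8-C2 and C9-C7, and two break, C8-N6 and N1-C9, so N1 and N6 leave as dinitrogen. In the product, C8 still holds the chlorine and is bonded to C2, which holds the methylene group.

How high is the barrier to all this? In which kind of energy should it be quoted, and from which starting point?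

As drawn, from left to right, this step is a Diels-Alder reaction of a triazine or pyridazine with an alkyne in which dinitrogen leaves in the same kinetic step. From the saddle point the path followed at this level leads down to the aromatic ring and dinitrogen and passes the bicyclic adduct's geometry without stopping at a minimum.

From here on, energies are given in electronic energy at ωB97M-V/def2-TZVP//B3LYP-D3(BJ)/def2-SVP in the gas phase and a barrier is counted from the separated molecules, unless something else is named. Counted this way, the step costs a 23.2 kcal/mol barrier in electronic energy above the separated molecules at ωB97M-V/def2-TZVP//B3LYP-D3(BJ)/def2-SVP in the gas phase. With zero-point energy included, the calculation has a 24.0 kcal/mol barrier in electronic energy with zero-point energy above the separated molecules at ωB97M-V/def2-TZVP//B3LYP-D3(BJ)/def2-SVP in the gas phase.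

Enthalpy is the next kind of energy to try. The enthalpy of activation is the difference in heat content between the transition state and the starting material. Here the step shows a 23.4 kcal/mol barrier in enthalpy above the separated molecules at ωB97M-V/def2-TZVP//B3LYP-D3(BJ)/def2-SVP in the gas phase. Going from electronic energy to enthalpy at B3LYP-D3(BJ)/def2-SVP in the gas phase moves the barrier, counted from the separated molecules, by 0.2 kcal/mol: the two values count as about the same.

Then comes free energy, the number a planner of reactions usually asks for. In the harmonic treatment the step has a 37.7 kcal/mol barrier in free energy (harmonic, 1 atm) above the separated molecules at ωB97M-V/def2-TZVP//B3LYP-D3(BJ)/def2-SVP in the gas phase. Going from electronic energy to free energy (harmonic, 1 atm) at B3LYP-D3(BJ)/def2-SVP in the gas phase raises the barrier, counted from the separated molecules, by 14.5 kcal/mol. Treating the low modes after Grimme gives a 38.8 kcal/mol barrier in free energy (low modes after Grimme, 1 atm) above the separated molecules at ωB97M-V/def2-TZVP//B3LYP-D3(BJ)/def2-SVP in the gas phase. The standard state comes last: the harmonic treatment then has a 35.8 kcal/mol barrier in free energy (harmonic, 1 M) above the separated molecules at ωB97M-V/def2-TZVP//B3LYP-D3(BJ)/def2-SVP in the gas phase, and the Grimme treatment has a 36.9 kcal/mol barrier in free energy (low modes after Grimme, 1 M) above the separated molecules at ωB97M-V/def2-TZVP//B3LYP-D3(BJ)/def2-SVP in the gas phase.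

All of these count from the separated molecules. The two partners also form a complex, and that offers a second starting point. Counted from the complex of the two partners the barrier in electronic energy at B3LYP-D3(BJ)/def2-SVP in the gas phase is 11.0 kcal/mol higher than counted from the separated molecules. One caution: in a basis of this size each partner borrows the other's basis functions once the two are close, which lowers the complex and the transition state by a few kcal/mol against the separated molecules (basis-set superposition). Now take the same saddle point with the complex as the zero. From there, the calculation has a 30.7 kcal/mol barrier in electronic energy above the complex of the two partners at ωB97M-V/def2-TZVP//B3LYP-D3(BJ)/def2-SVP in the gas phase. The free-energy count from the complex shows a 33.0 kcal/mol barrier in free energy (harmonic, 1 M) above the complex of the two partners at ωB97M-V/def2-TZVP//B3LYP-D3(BJ)/def2-SVP in the gas phase.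

Last comes where the step leads. The step has a reaction energy of -95.4 kcal/mol in electronic energy between the minima at the two ends of the path at B3LYP-D3(BJ)/def2-SVP in the gas phase. The same path has a reaction energy of -98.7 kcal/mol in electronic energy between the minima at the two ends of the path at ωB97M-V/def2-TZVP//B3LYP-D3(BJ)/def2-SVP in the gas phase.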